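`[H]/N=[C:2](C)\[C:10](=N\[H])[C:1](O)=[CH2:7]>>[H]/N=[C:2](/C)[CH2:7][C:1](O)=[C:10]=N` is the first reaction of this discussion, and `C[CH:9]=[O:4].[H]/N=[C:8](/C)[CH:11]=C>>[H]/N=[C:8](/C)[O:4][C@H:9](C)[CH:11]=C` is the second. They share no molecule, and the discussion takes them one at a time, beginning with what each drawing contains.

The first reaction starts from one open-chain molecule, `[H]/N=[C:2](C)\[C:10](=N\[H])[C:1](=[CH2:7])O`. Its carbon backbone runs from a methyl group through C2, C10 and C1 to the methylene end C7. C2 is an imine carbon: it bears the methyl group and a double bond to a nitrogen that carries a hydrogen. C10, its neighbour, is another imine carbon with a nitrogen of the same kind, and the two imine groups stand on adjacent carbons. The far end of the molecule is an enol: C1 bears a hydroxyl group and a double bond to C7. The change runs along the three-carbon chain of C10, C1 and C7. C2-C7 forms, a new carbon-carbon bond to the methylene end, and C10-C2 breaks. C10-C1 rises to a double bond, and C1-C7 drops to a single bond. One bond forms and one breaks, and the imine carbon C2, with its methyl group and its nitrogen, has moved from one end of the chain to the other. At the transition state the reacting atoms C2, C10, C1 and C7 form a ring of four atoms. The product, `[H]/N=[C:2](/C)[CH2:7][C:1](O)=[C:10]=N`, is again one molecule. What it has that the reactant lacked is a cumulated unit: C1, still bearing the hydroxyl group, is double-bonded to C10, and C10 is double-bonded to its nitrogen. C7 now stands as a methylene link between C2 and C1, and the imine group at C2 stays in place. The calculation takes the one molecule through the four-atom ring to the cumulated product.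

The first reaction's barriers are counted from the minimum at the reactant end of the path, the second's from the separated molecules; all stand at ωB97M-V/def2-TZVP on geometries from B3LYP-D3(BJ)/def2-SVP in the gas phase. Temperature 298.15 K; zero-point and thermal terms from a frequency calculation at B3LYP-D3(BJ)/def2-SVP.

For the first reaction, in kcal/mol: 94.3 in electronic energy, 90.1 with zero-point energy, 90.4 as an enthalpy, 90.6 as a free energy (harmonic, 1 atm), 90.1 as a free energy (low modes after Grimme, 1 M).

The second reaction starts from two molecules. `C[CH:9]=[O:4]` is acetaldehyde: a carbonyl group with C9 as its carbon and O4 as its oxygen, and C9 also bears a methyl group and a hydrogen. `[H]/N=[C:8](/C)[CH:11]=C` is an imine with a vinyl group: C8 bears a methyl group and a double bond to a nitrogen that carries a hydrogen, and its third neighbour is C11, the inner carbon of the vinyl group. C11-C9 forms and C8-O4 forms, and C8-C11 breaks. C9-O4 drops to a single bond. Two bonds form and one breaks: the carbonyl group has been opened and set into the bond that joined the imine carbon to the vinyl group. At the transition state C8, C11, C9 and O4 form a ring of four atoms. The product, `[H]/N=[C:8](/C)[O:4][C@H:9](C)[CH:11]=C`, is one molecule. In it the imine carbon C8 is linked through O4 to C9, and C9 holds the methyl group, its hydrogen and the vinyl group. C9 carries four different groups at the end and is drawn as a stereocentre of definite handedness. The vinyl double bond and the double bond from C8 to its nitrogen stay in place. In the calculation, the two molecules pass through the four-atom ring to the one adduct.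

The barrier of the second reaction, kind by kind, in kcal/mol: 81.5 (electronic energy), 81.0 (with zero-point energy), 80.3 (enthalpy), 93.9 (free energy, harmonic, 1 atm), 92.0 (free energy, low modes after Grimme, 1 M).

The aldehyde and its partner are two species at the left of their arrow, and the diimine is one species at the left of its arrow. At 298.15 K a move of the standard state from 1 atm to 1 M takes 1.9 kcal/mol (RT ln 24.46) off a free-energy barrier where two molecules become one saddle point, as in the second reaction; where one species goes in, as in the first reaction, it changes nothing. What is left of the last step once the standard state is set aside, -0.5 in the first reaction and 0.0 kcal/mol in the second, is the low modes' treatment after Grimme.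

Read side by side, the drawings have several things in common. In each, the reacting atoms form a ring of four atoms at the transition state. In each, a carbon bearing a methyl group and an imine nitrogen gives up one carbon neighbour and takes another atom in its place, and the imine group is still there at the end. The drawings part in many ways besides. The first reaction begins with two imine groups and an enol and ends with a cumulated chain, its new neighbour for the moving carbon being another carbon. The second begins with an aldehyde and a vinyl imine, joins two skeletons into one, and ends with a carbon-oxygen link and a stereocentre. At the left of each arrow, two molecules go into the second reaction, one into the first reaction; in neither is a hydrogen among the atoms whose bonds form or break.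

With the rearranging diimine set beside the aldehyde and its imine partner, zero-point energy shifts the first reaction's barrier by -4.2 and the second reaction's by -0.5 kcal/mol; 3.7 kcal/mol lies between the two steps, and the lower one is the first reaction's. For the one rearranging chain and the two joining molecules, in electronic energy the first reaction's barrier is the higher by 12.8 kcal/mol; in free energy (low modes after Grimme, 1 M) the second reaction's is, by 1.9 kcal/mol: the order has turned round. The first reaction carries an imine carbon along a three-carbon chain, and the second reaction sets a carbonyl group into a carbon-carbon bond of its imine partner. Counted as the first reaction's barrier less the second's, the gap goes from +12.8 kcal/mol in electronic energy to -1.9 kcal/mol in free energy (low modes after Grimme, 1 M); of this change by -14.7 kcal/mol, zero-point energy gives -3.7, the step to enthalpy +1.0, the step to free energy -13.4 and the last step +1.4 kcal/mol. No step moves the gap as far as the step to free energy; the parts of the step to free energy and of the last step have opposite signs.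

Returning to the aldehyde with its partner and to the enol, from enthalpy to free energy (harmonic, 1 atm) the second reaction's barrier shifts by +13.6 and the first reaction's by +0.2 kcal/mol; 13.4 kcal/mol lies between the two steps, and the higher one is the second reaction's. Take the rearranging diimine: one molecule goes in, and it is still one structure at its saddle point, where C2-C7 forms and C10-C2 breaks. The first reaction: translation 0.0, rotation +0.1, vibrations +0.1 kcal/mol: together the step of +0.2 kcal/mol from enthalpy to free energy (harmonic, 1 atm). Acetaldehyde and the vinyl imine are two molecules that are one structure at the saddle point, where C11-C9 and C8-O4 form and C8-C11 breaks. The second reaction's step from enthalpy to free energy (harmonic, 1 atm), +13.6 kcal/mol, by its parts: +10.7 from translation, +5.7 from rotation, -2.8 kcal/mol from vibrations. Read against the two drawings, of the two steps from enthalpy to free energy, the motion of whole molecules (translation and rotation) gives +16.4 in the second reaction and +0.1 kcal/mol in the first reaction: in the second reaction the vibrations give back a part of what the lost motion costs. Within the present pair, with two molecules at the left of one arrow and one at the left of the other, the step from enthalpy to free energy is the higher for the reaction from two molecules, as in 100 of 100 pairs of this kind. Where two molecules must meet, the saddle point has less freedom of motion than the separate molecules; the entropy lost, times the temperature, adds to the free-energy barrier.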